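`C1C[C@H:6]([N:2]=[N+:3]=[N-:5])[CH:1]=[CH:4]C1`

N5-C4 has to form and N2-C6 has to break in `C1C[C@H:6]([N:2]=[N+:3]=[N-:5])[CH:1]=[CH:4]C1>>C1C[CH:6]=[CH:1][C@H:4]([N:5]=[N+:3]=[N-:2])C1`. Read the drawing atom by atom. The ring has six carbons on both sides. On the left, C6 carries the azide chain through N2, the chain runs N2, N3, N5, and the ring double bond is C1-C4. On the right, C4 carries the chain through N5, and the ring double bond is C6-C1. So C6-C1 rises to a double bond and C1-C4 drops to a single bond. N3 stands in the middle of the chain and carries the formal positive charge on both sides. The formal negative charge stands on N5 on the left and on N2 on the right. C1 is the carbon between C6 and C4, and it carries no nitrogen on either side. The chain thus changes both the nitrogen and the carbon by which it is attached to the ring.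

As drawn, from left to right, this step is a [3,3]-sigmatropic shift of an allylic azide (Winstein rearrangement). The two sides of this step are mirror images of one molecule, which a drawing without stereo marks does not show: the step is degenerate.

Heights and timing have to come from the calculation. For the energies, unless something else is named, an energy here is an electronic energy at B3LYP-D3(BJ)/def2-SVP in the gas phase, and a barrier is counted from the minimum at the reactant end of the path. For the bonds, the bond orders are of Wiberg's kind, in the IAO basis.

The pair to watch is N5-C4 and N2-C6. 2% into the stretch of the path in which the bonds change, the electronic energy at B3LYP-D3(BJ)/def2-SVP in the gas phase stands at 8.6 kcal/mol above the minimum at the reactant end of the path; N5-C4 is 2.73 Å long (bond order 0.03), N2-C6 is 1.56 Å long (0.85).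

Where does the transition state lie? The transition state lies at 50% of the stretch of the path in which the bonds change. What do N5-C4 and N2-C6 look like at that spot? 50% into the stretch of the path in which the bonds change, the electronic energy at B3LYP-D3(BJ)/def2-SVP in the gas phase stands at 23.9 kcal/mol above the minimum at the reactant end of the path; N5-C4 is 2.18 Å long (bond order 0.31), N2-C6 is 2.18 Å long (0.31). How far have the bond changes come there? Judged by how far the bond changes have come at the transition state, 50% on average (under 40% early, over 60% late), the transition state is central; the per cent of the stretch says where it lies on the way, which is another measure.

How high is the step? The calculation finds a barrier in electronic energy above the minimum at the reactant end of the path at B3LYP-D3(BJ)/def2-SVP in the gas phase that comes to 23.9 kcal/mol. Next to it stands a barrier in electronic energy above the minimum at the reactant end of the path at ωB97M-V/def2-TZVP//B3LYP-D3(BJ)/def2-SVP in the gas phase that comes to 26.7 kcal/mol. The path has a single stage.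

Over the barrier, the two labels to read are again N5-C4 and N2-C6. 98% into the stretch of the path in which the bonds change, the electronic energy at B3LYP-D3(BJ)/def2-SVP in the gas phase stands at 8.5 kcal/mol above the minimum at the reactant end of the path; N5-C4 is 1.56 Å long (bond order 0.85), N2-C6 is 2.73 Å long (0.03). At 98% of that stretch the path is not yet at its end: the energy there lies 8.5 kcal/mol above the minimum at the product end of the path. The step has a reaction energy of 0.0 kcal/mol in electronic energy between the minima at the two ends of the path at B3LYP-D3(BJ)/def2-SVP in the gas phase.

Do N5-C4 and N2-C6 change together or one after the other? Along the path N2-C6 changes before N5-C4. At which point of the stretch does each of the two bonds reach the middle of its change? N2-C6 reaches half of its change at 36% of the stretch of the path in which the bonds change, and N5-C4 reaches half of its change at 64% of that stretch.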